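The step as drawn: `C[c:4]1o[cH:2][c:8](N)[c:3]1C>>C[C:4]12O[CH:2]1[C:8](N)=[C:3]2C`. A class here gathers steps in which the same bonds change; in this step a carbon-carbon bond forms, an aromatic carbon-carbon bond becomes a double bond, two aromatic carbon-carbon bonds become single bonds and two aromatic carbon-oxygen bonds become single bonds; its fellow members are steps that start from one molecule, from a public data set, recomputed here. The sorting looks at the changing bonds and at which of them share an atom, at nothing beyond in the molecule; the members hold up to 10 non-hydrogen atoms.

C4-C2 is the one bond that has to be made, and none has to be broken. The starting material is a furan, a five-membered ring of one oxygen and four carbons. C2 stands on one side of the oxygen and carries the ring's only hydrogen; C4 stands on the other side and carries a methyl group. Next to C4 comes C3 with the other methyl group, and C8, between C3 and C2, carries the amino group. The new bond joins C4 and C2 across the ring. C4-C3 drops to a single bond, C8-C2 drops to a single bond, and C8-C3 rises to a double bond, which has the amino group at C8 and the methyl group at C3. The product is a bicycle: a new three-membered ring of C4, C2 and the oxygen shares C4-C2 with a new four-membered ring of C4, C2, C8 and C3. C4 now bears its methyl group, the oxygen, C2 and C3; C2 bears its hydrogen, the oxygen, C4 and C8.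

Measured from the minimum at the reactant end of the path, the two barriers share one level, B3LYP-D3(BJ)/def2-SVP in the gas phase, which also gave geometries and harmonic frequencies; in this class one molecule passes through the saddle point. To the electronic barrier is added the change in zero-point energy, the energy that a molecule's vibrations keep even at absolute zero. For this step the calculation gives 93.2 kcal/mol in electronic energy and 90.0 kcal/mol with zero-point energy: its correction is -3.2 kcal/mol. In the 57 steps counted for this class the median correction is -2.8 kcal/mol, four in five from -3.2 kcal/mol to -2.1 kcal/mol; this step's correction lies at the lower end of that range. A margin of 0.7 kcal/mol around the electronic barrier less 2.8 kcal/mol took in at least four in five of these steps: keep it for a further step. Applied here the rule yields 90.4 kcal/mol, the calculation 90.0 kcal/mol; that leaves 0.4 kcal/mol, which is inside the margin.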